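In `C[S@:4](=O)[O:3][CH2:8][C:5]#[C:6]C1CC1>>C[S@:4](=O)(=[O:3])[C:6](C1CC1)=[C:5]=[CH2:8]` the bond C6-S4 has to be made and the bond C8-O3 has to be broken. The step drawn here, read from left to right, is a [2,3] rearrangement of a propargyl sulfinate to an allenyl sulfone. On the reactant side, the sulfur S4 is drawn with a defined configuration and carries a methyl group, one oxo oxygen and the singly bonded O3. O3 links S4 to the methylene carbon C8, and C8 is bonded to C5, one end of the alkyne. The other alkyne carbon, C6, bears a cyclopropyl group. S4 and C6 have no bond between them in this molecule; they are joined through the chain of O3, C8 and C5. On the product side, the molecule is an allenyl sulfone. Its new bond C6-S4 ties the sulfur directly to the allene, and O3 is now a terminal oxygen, bonded to S4 alone. O3-S4 rises to a double bond, which gives S4 two oxo oxygens beside its methyl group. C5-C8 rises to a double bond, and C6-C5, a triple bond in the reactant, is drawn as a double bond in the product. The allene runs from C8, a methylene end with two hydrogens, through C5, which carries no substituent, to C6, which bears both the cyclopropyl group and the sulfonyl sulfur. One set of geometries, optimised at B3LYP-D3(BJ)/def2-SVP, serves both levels; each reaction energy is taken between the reactant and the product, each at its lowest located minimum; the energies are electronic, in the gas phase. For this step the calculation gives a reaction energy of 0.8 kcal/mol at B3LYP-D3(BJ)/def2-SVP and of -13.0 kcal/mol at B3LYP-D3(BJ)/def2-TZVP: the reaction energy shifts by -13.8 kcal/mol; the reaction energy's sign turns between the two levels. For this class (78 counted steps), the shift has a median of -14.3 kcal/mol, eight of ten from -15.3 kcal/mol to -13.1 kcal/mol; this step, one of those counted, lies inside that span. On a further step of the class, take 14.3 kcal/mol off its reaction energy at B3LYP-D3(BJ)/def2-SVP to estimate the one at B3LYP-D3(BJ)/def2-TZVP, allowing 1.2 kcal/mol, that span's farthest reach from its median; it is the shift's spread that the margin measures: how near either level comes to the true value is another matter. This step by the rule: 0.8 kcal/mol less 14.3 kcal/mol comes to -13.5 kcal/mol; at B3LYP-D3(BJ)/def2-TZVP the calculation gives -13.0 kcal/mol; the difference, 0.5 kcal/mol, is inside the margin.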